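What bonds change in `Brc1ccc(/[CH:2]=[CH:8]/[CH2:3][O:4][C:9]#[N:6])cc1>>Brc1ccc([C@@H:2]([N:6]=[C:9]=[O:4])[CH:8]=[CH2:3])cc1`, and how high is the barrier of this step?

The bond N6-C2 has to be made and the bond O4-C3 has to be broken. No other atoms gain or lose a partner: every further change is a change of order between atoms that stay joined.

Start with the reactant. O4 is joined to C3 and to C9, and C9 carries N6 through a triple bond. This is a cyanate group on the methylene carbon C3. C3 is bonded to C8, and C8 is joined to C2 by a double bond drawn trans. C2 bears the para-bromophenyl group, which takes part in none of the changes and stands on C2 on both sides of the arrow.

Read along the drawn chain, the atoms run N6, C9, O4, C3, C8, C2, so the new bond joins the two ends of the chain and the broken bond lies at its middle. The three carbons C2, C8 and C3 stay in one piece, attached through C3 in the reactant and through C2 in the product.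

The rest comes from the valences. C8-C2 drops to a single bond and C3-C8 rises to a double bond, so the product ends in a vinyl group with C3 as its methylene carbon. C9-O4 rises to a double bond. N6-C9 is drawn triple in the reactant and double in the product, and C9 now stands between N6 and O4 as the centre of an isocyanate group.

Reactant and product are isomers, and neither bears a formal charge. In the product C2 carries four different groups, hydrogen, the para-bromophenyl group, N6 and C8, and it is drawn as a stereocentre with one configuration. All six bond changes belong to the same step, and at the saddle point the reacting atoms form a ring of six atoms. What remains is the height of the barrier at that saddle point.

Each number in a solvent rests on single points at the gas-phase geometries, in electronic energy at B3LYP-D3(BJ)/def2-SVP, and is set against the gas phase; the barrier is counted from the minimum at the reactant end of the path; up to 0.5 kcal/mol counts as about the same.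

The calculation gives a barrier of 13.0 kcal/mol in the gas phase for this rearrangement.

For acetonitrile, the conductor-like model lowers the barrier by 1.8 kcal/mol; SMD lowers it by 2.1 kcal/mol.

For toluene, the conductor-like model lowers the barrier by 0.9 kcal/mol; SMD lowers it by 1.0 kcal/mol.

Acetonitrile leaves the barrier 0.9 kcal/mol below where toluene leaves it, both in the conductor-like model.

The charges are IAO charges.

The labelled atoms are N6, C9, O4, C3, C8 and C2 of the drawn chain, and the bonds that change at them are N6-C2, which forms, O4-C3, which breaks, and C3-C8, C8-C2, C9-O4 and N6-C9, which change their bond order.

The labelled atoms bear 0.26 e more charge, whatever its sign, at the transition state than at the reactant end of the path.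

Take 100 steps computed alike whose labelled atoms bear over 0.10 e more charge, signs aside, at the transition state: acetonitrile in the conductor-like model lowers the barrier in 64 of them, leaves it about the same in 20 and raises it in 16; this step is among the 64 with the lower barrier; in SMD acetonitrile lowers this step's barrier.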